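Take the bonds to be made and broken in this step, and read them off `COC(OC)/[CH:8]=[CH:7]/[CH2:6][N+:1](C)(C)[O-:5]>>COC(OC)[C@@H:8]([CH:7]=[CH2:6])[O:5][N:1](C)C`. The step drawn here, read from left to right, is a [2,3]-Meisenheimer rearrangement of an allylic amine oxide. You have to make C8-O5 and break C6-N1. What is the reactant? It is an amine oxide: N1 carries two methyl groups, C6 and O5, with a formal plus charge on N1 and a formal minus charge on O5. C6 is a methylene carbon joined to C7, and C7 and C8 share a double bond, drawn trans. C8 carries one hydrogen and a carbon that bears two methoxy groups. What happens to the carbon chain? C8-C7 drops to a single bond, and C7-C6 rises to a double bond, which gives a terminal vinyl group on C8. And the product? It has no formal charges: O5 links C8 to N1, and N1 carries its two methyl groups. C8 now bears four different groups, namely hydrogen, O5, C7 and the carbon with the methoxy groups, and the drawing gives this centre a defined configuration. Barriers are told in electronic energy, at B3LYP-D3(BJ)/def2-SVP; as its zero a barrier has the reactant at its lowest located minimum; the structures are the gas-phase ones throughout, and a solvent model is laid on them in single-point calculations. From the gas phase to a conductor-like polarizable continuum model of toluene this step's barrier goes from 9.5 kcal/mol to 11.6 kcal/mol; the shift with the change of medium is +2.1 kcal/mol. Taking the 45 counted steps of the class together, this change of medium moves the barrier by +2.4 kcal/mol in the median; +1.0 kcal/mol to +3.2 kcal/mol covers eight of ten steps; this step is one of the counted; it lies within that span. For a further step that belongs to this class, the barrier in the gas phase plus 2.4 kcal/mol serves as the estimate of the one in the conductor-like model of toluene, in most cases within 1.4 kcal/mol (so far does the span reach from its median); the margin speaks of the shift alone and leaves open whether the continuum model is right; at 1.4 kcal/mol the margin is over half of the median's 2.4 kcal/mol: the rule says which way the barrier shifts rather than how far. Worked through for this step, 9.5 kcal/mol plus 2.4 kcal/mol equals 11.9 kcal/mol; the calculation in the conductor-like model of toluene gives 11.6 kcal/mol, and that leaves 0.3 kcal/mol, inside the margin; had nothing been added, 2.1 kcal/mol would lie between the two.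

How often such an estimate holds was counted on some computed cases of the class; for further cases it may hold less often.

B3LYP-D3(BJ)/def2-SVP puts this step's gas-phase barrier too low: on the same geometries ωB97M-V/def2-TZVP gives 18.8 kcal/mol.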